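Groups at the reacting atoms, as read off `Clc1ccc([CH:3]=[N+:9]=[N-:1])cc1.N#CC[C:2]#[CH:5]>>N#CC[C:2]1=[CH:5][C@H:3](c2ccc(Cl)cc2)[N:9]=[N:1]1`: C3, the carbon of this aryl diazo compound, carries one hydrogen and a phenyl ring with a chlorine para to the point of attachment. Next to it stands N9, the middle nitrogen of the diazo unit, drawn with the plus charge, and beyond that N1, the end nitrogen, drawn with the minus charge and with no substituent. The other molecule is a terminal alkyne that is also a nitrile. In it, C5 is the terminal carbon with one hydrogen, and C2 is the internal carbon, joined to a methylene group that carries the cyano group. Two bonds form and no bond breaks: C3 joins C5 in a new C3-C5 bond, and N1 joins C2 in a new N1-C2 bond. In the same step C3-N9 drops to a single bond, and C5-C2 drops from a triple to a double bond. What is new in the product is a five-membered ring of C3, N9, N1, C2 and C5, neutral as drawn, in which C3 is a ring carbon and a stereocentre, bearing hydrogen and the aryl group. For this reaction's class there is a card (a summary in numbers, counted over reactions of one class), made from 48 reactions that we computed ourselves; as drawn, each is a 1,3-dipolar cycloaddition of a diazo compound to an alkyne; these reactions all pair a diazo compound with a terminal alkyne; where a reaction has more than one path, the card counts the one that bonds the substituted carbon of the alkyne to the nitrogen end of the dipole. Among the card's reactions the group on the diazo carbon and the group on the triple bond change; that is all in which they differ as drawn. Measured from the separated molecules, every barrier here is an electronic energy at ωB97M-V/def2-TZVP//B3LYP-D3(BJ)/def2-SVP in the gas phase. Half of the card's barriers lie under 15.1 kcal/mol, half over it; the middle eight tenths reach from 11.1 kcal/mol to 18.4 kcal/mol. Tried on its own members, each left out in turn, the median of the others misses the calculated barrier by 2.2 kcal/mol on the mean; 44% of these estimates lie within two kcal/mol. This reaction's own estimate, made without it, is 15.2 kcal/mol. Computed for this reaction itself, the barrier is 14.5 kcal/mol. Against the card's middle eight tenths this barrier lies inside the span. At 0.7 kcal/mol too high, the estimate's miss is smaller than the card's mean error of 2.2 kcal/mol. At the saddle point, C3-C5 spans 2.15 Å to 2.25 Å over the card's middle eight tenths, is estimated at 2.21 Å and calculated at 2.24 Å; N1-C2 spans 2.30 Å to 2.54 Å over the card's middle eight tenths, is estimated at 2.39 Å and calculated at 2.31 Å.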